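`C[N+:3]([C-:4](c1ccc(C(F)(F)F)cc1)[CH:6]=[CH2:1])=[CH2:7]>>C[N:3]1[C:4](c2ccc(C(F)(F)F)cc2)=[CH:6][CH2:1][CH2:7]1`

`C[Si](C)(C)[C-:4]([CH:6]=[CH2:1])[N+:3](C)=[CH2:7]>>C[Si](C)(C)[C:4]1=[CH:6][CH2:1][CH2:7][N:3]1C`

The pair shown is made of two reactions of a single class: each time, from left to right as drawn, a 1,5-electrocyclisation of a C-vinyl azomethine ylide.

One group separates the two reactions: on C4, the 4-(trifluoromethyl)phenyl member carries a 4-(trifluoromethyl)phenyl group, bound through a ring carbon, and the trimethylsilyl member carries a trimethylsilyl group, bound through silicon. Each left-hand side is an open chain. Its C4 bears a formal negative charge and is joined to N3, which bears a formal positive charge. N3 carries a double bond to the methylene end C7, and C4 carries a vinyl unit, with a double bond between C6 and the terminal C1. Each right-hand side is a neutral five-membered ring of N3, C4, C6, C1 and C7. The bond changes are the same in both members. The new bond is C7-C1, a single bond that joins the two ends of the chain and closes the ring. N3-C7 drops to a single bond, and C6-C1 drops to a single bond. C4-C6 rises to a double bond, the one double bond of the new ring. In both members the changed group sits directly on C4, an atom whose bonds change, on the left-hand side and on the right-hand side alike. On the right-hand side, C4 is a ring carbon bonded to N3. C4 stands two bonds from each end of the new bond C7-C1.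

Gas phase and electronic energy are common to the four reaction energies; the structures of reactants and products were optimised once, at B3LYP-D3(BJ)/def2-SVP, and both levels use them; a reaction energy is, for both members, the difference between the reactant and the product, each at its lowest located minimum, left-hand side subtracted from right-hand side; two reaction energies within 1.0 kcal/mol of each other are too close to call; otherwise the more negative one is named as the lower.

Taken at B3LYP/def2-SVP, the reaction energy is -38.8 kcal/mol in the 4-(trifluoromethyl)phenyl member's case and -41.7 kcal/mol in the trimethylsilyl member's: a difference of 2.9 kcal/mol, and the trimethylsilyl member lies lower.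

The 4-(trifluoromethyl)phenyl member has a reaction energy of -38.0 kcal/mol at B3LYP-D3(BJ)/def2-SVP, the trimethylsilyl member one of -41.0 kcal/mol; the difference comes to 3.0 kcal/mol, and the lower value belongs to the trimethylsilyl member.

Subtracting the 4-(trifluoromethyl)phenyl member's reaction energy from the trimethylsilyl member's gives the energy of a formal exchange: the trimethylsilyl member's reaction forwards, the 4-(trifluoromethyl)phenyl member's backwards.

The 4-(trifluoromethyl)phenyl member's reaction energy shifts by +0.8 kcal/mol between B3LYP/def2-SVP and B3LYP-D3(BJ)/def2-SVP; the trimethylsilyl member's shifts by +0.7 kcal/mol: the difference goes from -2.9 kcal/mol to -3.0 kcal/mol, a change of 0.1 kcal/mol.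

For 154 counted pairs from 112 reactions of the class, one reaction energy shifts by 0.6 kcal/mol and a pair's difference by 0.2 kcal/mol (median sizes); in eight pairs out of ten the difference changes by 0.8 kcal/mol at most; 129 pairs can be ranked at B3LYP/def2-SVP, and at B3LYP-D3(BJ)/def2-SVP the ranking is unchanged in 126, reversed in none and lost, as too close, in 3; the pairs counted for the class include this pair.

Looking ahead to the next pair of this class, take the difference as it stands at B3LYP/def2-SVP and use that value at B3LYP-D3(BJ)/def2-SVP: eight pairs out of ten stay within 0.8 kcal/mol; the lower member stays the lower in 126 of 129 pairs that can be ranked; single reaction energies are shifted at least twice as much, 0.6 kcal/mol against 0.2 kcal/mol in the median; the accuracy of either level is not what these counts test.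

Held against that rule, this pair's difference changes by 0.1 kcal/mol, within the rule's 0.8 kcal/mol; the trimethylsilyl member stays the lower member, at B3LYP/def2-SVP and at B3LYP-D3(BJ)/def2-SVP.

How often such an estimate holds was counted on some computed cases of the class; for further cases it may hold less often.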